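`C[C:6](=[S:2])[O:9][c:8]1ccccc1-c1ccncc1>>C[C:6]([S:2][c:8]1ccccc1-c1ccncc1)=[O:9]`

`C[C:6](=[S:2])[O:9][c:8]1ccccc1Oc1ccccc1>>C[C:6]([S:2][c:8]1ccccc1Oc1ccccc1)=[O:9]`

The two reactions shown share their class: either one, taken from left to right as drawn, is a 1,3 shift of an aryl group from oxygen to sulfur in O-aryl thiono compounds.

One group is the single change between the two starting materials: the 4-pyridyl member carries a pyridine ring joined through the carbon opposite its nitrogen, and the phenoxy member carries a benzene ring joined through an oxygen atom that is distinct from O9. On the left-hand side of each reaction stands a thiono compound: C6 carries a methyl group, a double bond to S2 and a single bond to O9, and O9 is bonded to C8 of the ring that bears the changed group. On the right-hand side stands the sulfur-linked isomer, a thioester. C8-S2 is the new bond there, and C8-O9 is gone. At C6, O9-C6 rises to a double bond and C6-S2 drops to a single bond. The changed group stands on the ring carbon directly bonded to C8, on both sides of each reaction. That places it next to C8, the ring atom bonded to O9 on the left-hand side and to S2 on the right-hand side. O9 and S2 lie two bonds from that ring carbon, and C6 lies three bonds from it.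

Reactants and products keep their gas-phase structures, and the solvent model is applied to these in a single-point calculation; which member has the lower, that is the more negative, reaction energy is said only for differences above 1.0 kcal/mol; what is compared throughout is the electronic reaction energy at B3LYP-D3(BJ)/def2-SVP; for both members the reaction energy is taken between the reactant and the product, each at its lowest located minimum, right-hand side less left-hand side.

Taken in the gas phase, the reaction energy is -10.1 kcal/mol in the 4-pyridyl member's case and -11.9 kcal/mol in the phenoxy member's; the phenoxy member's reaction energy is the lower of the two, by 1.8 kcal/mol.

In a conductor-like polarizable continuum model of toluene, -10.3 kcal/mol is computed as the reaction energy of the 4-pyridyl member, -12.2 kcal/mol as that of the phenoxy member; the phenoxy member's reaction energy is the lower of the two, by 1.9 kcal/mol.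

Subtracting the 4-pyridyl member's reaction energy from the phenoxy member's gives the energy of a formal exchange: the phenoxy member's reaction forwards, the 4-pyridyl member's backwards.

The step from the gas phase to the conductor-like model of toluene changes the reaction energy of the 4-pyridyl member by -0.2 kcal/mol and that of the phenoxy member by -0.3 kcal/mol; the difference between the two changes by 0.1 kcal/mol, from -1.8 kcal/mol to -1.9 kcal/mol.

The count for this class covers 160 pairs built from 145 reactions: by size, reaction energies shift by 0.3 kcal/mol in the median and differences change by 0.1 kcal/mol; eight in ten differences change by no more than 0.3 kcal/mol; 60 pairs can be ranked in the gas phase, and in the conductor-like model of toluene the ranking is unchanged in 53, reversed in none and lost, as too close, in 7; this pair was itself counted for the class.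

If a further pair from the class is to be judged, carry the difference in the gas phase over unchanged; eight times out of ten the difference in the conductor-like model of toluene lies within 0.3 kcal/mol of that; the lower member stays the lower in 53 of 60 pairs that can be ranked; one reaction energy alone shifts by 0.3 kcal/mol in the median, at least double the 0.1 kcal/mol of a difference; the 0.3 kcal/mol reflects how the differences scatter, not how accurate the continuum model is.

The rule, applied to this pair, misses by 0.1 kcal/mol, within the 0.3 kcal/mol allowed; and the phenoxy member keeps the lower reaction energy from the gas phase to the conductor-like model of toluene.

How often such an estimate holds was counted on some computed cases of the class; for further cases it may hold less often.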